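The forecaster reasoned from `C1N2C[CH2:2]C(C1)[C@H](C2)NC(=O)c1cc2cccnc2cc1.[O:9][N:5]1C(c2ccccc2C1=O)=O>>[C@H]1([C@H]2[CH:2]CN(CC2)C1)NC(=O)c1ccc2ncccc2c1.C1([N:5]([OH:9])C(=O)c2c1cccc2)=O` that C2 would be an unactivated secondary ring carbon. This is a hydrogen atom transfer to the phthalimide N-oxyl radical. The forecaster was given the drawings, the bonds that change, the method and the questions, but no number. The forecaster judged that C2 stood one carbon removed from the cage nitrogen. It reasoned that the nitrogen lone pair could therefore give the developing radical no stabilisation by direct overlap. The forecaster expected the nearby electronegative nitrogen to disfavour attack by an electrophilic oxyl radical slightly. It argued that the eclipsed bridges of the rigid frame would resist flattening at the radical centre, and no extra stabilisation should arise there. The forecaster assumed that H2-O9 would be weaker than C2-H2. It concluded that the step should be clearly endothermic. The transition state should then be late, with H2 closer to O9 than to C2. The forecaster guessed one length for C2-H2 and one for H2-O9 from that picture. For the barrier, it reasoned that the endothermicity would set a lower limit. An intrinsic contribution for transfer between carbon and oxygen should add to that limit. Counting from the bound partners was thought to raise the value a little further.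

Attention turns to the computed structures and to the bond that breaks. The optimised reactant has a C2-H2 length of 1.09 Å at the path's reactant end, and the saddle point has C2-H2 of length 1.34 Å in the transition structure. The forecast of 1.33 Å for C2-H2 is 0.01 Å shorter than the calculated value. On the oxygen that receives H2, the saddle point shows H2-O9 of length 1.20 Å at the saddle. The guess of 1.19 Å for H2-O9 is 0.01 Å shorter than the calculated value. The product shows H2-O9 of length 0.98 Å at the path's end. For the neighbouring bond inside the imide, the computed structures carry N5-O9 measuring 1.25 Å at the path's start, N5-O9 measuring 1.33 Å at the saddle point and N5-O9 measuring 1.36 Å at the product end. Then comes the energy of the step. Both geometries and energies were produced by a neural network potential named OrbMol v2. The potential was trained to match ωB97M-V with def2-TZVPD. The electronic energies were corrected by a small network taught on like steps at the potential's target DFT level. Barriers are counted from the partners' complex, as gas-phase electronic energy. The overall balance of the step is an energy of reaction of 10.0 kcal/mol, between the path's two minima, with the products together as one complex. The transition state presents a barrier that comes to 26.6 kcal/mol. The blind forecast of 18.0 kcal/mol for the barrier lies 8.6 kcal/mol under the calculated value. The start is one located arrangement of the partners, in one conformer, which need not be the lowest. Zero-point energy is not part of the electronic energies, while a hydrogen moves in this step. The drawing leaves out a hydrogen bond from the former H2 to a carbonyl oxygen (five bonds from C2), present at the end.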